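Note to self: start with the reacting atoms. In `CS(=O)(=O)[C:9](C)=[CH2:6]`, C9 carries a methylsulfonyl group and a methyl group, while C6 is a bare methylene end of the double bond. The partner `[N-:4]=[N+:2]=[O:3]` is a linear three-atom chain, with formal negative charge on terminal N4, formal positive charge on the middle atom N2, and O3 at the other end. The product as drawn is `CS(=O)(=O)[C@:9]1(C)[N:4]=[N:2][O:3][CH2:6]1`.

The step drawn here, read from left to right, is a 1,3-dipolar cycloaddition of nitrous oxide to an alkene.

Two bonds form. O3-C6 joins the oxygen end of the chain to the methylene end of the alkene, and N4-C9 joins the terminal nitrogen to the carbon bearing the sulfonyl group. C6-C9 drops to a single bond, and O3-N2 drops to a single bond as well. The product carries no formal charges on N4 or N2. Its C9 bears the sulfonyl group, the methyl group, N4 and C6, and is drawn as a stereocentre with one defined configuration. At the saddle point the reacting atoms form a ring of five atoms.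

Nothing was optimised in a solvent model: the gas-phase geometries are kept, and the energy in such a model is computed on them as they are; one level serves throughout, B3LYP-D3(BJ)/def2-SVP, and the energies are electronic; each barrier stands above the separated molecules. For this step the calculation gives a barrier of 25.2 kcal/mol in a conductor-like polarizable continuum model of acetonitrile and of 23.1 kcal/mol in the SMD (solvation model based on density) continuum model of acetonitrile: a change of -2.1 kcal/mol. In the class as counted, 284 steps, a median shift of -1.5 kcal/mol is found, and a span of -1.9 kcal/mol to -1.2 kcal/mol for eight of ten; this step belongs to those counted and lies below that span. With a further step of the class in view, to get the barrier in the SMD model of acetonitrile, take 1.5 kcal/mol off the one in the conductor-like model of acetonitrile; the margin on that is 0.4 kcal/mol, the farthest that the span runs from its median; no error of a continuum model is in that margin, only the spread of the shift. On the present step 25.2 kcal/mol less 1.5 kcal/mol comes out at 23.7 kcal/mol, while the SMD model of acetonitrile gives 23.1 kcal/mol, and that leaves 0.6 kcal/mol, outside the margin; without the 1.5 kcal/mol of the rule the gap is 2.1 kcal/mol.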